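`C[CH:6]1N[C:2]1(C=O)[CH3:3].[O:4]=[CH2:9]`

Which bonds have to be made and broken among C6, C2, C3, H3, O4 and C9 in `C[CH:6]1N[C:2]1(C=O)[CH3:3].[O:4]=[CH2:9]>>C[CH:6](N[C:2](C=O)=[CH2:3])[CH2:9][OH:4]`? This step is classed by the bonds that change in it: a carbon-carbon bond forms, a hydrogen-oxygen bond forms, a carbon-carbon bond breaks, a carbon-hydrogen bond breaks, a carbon-carbon single bond becomes a double bond and a carbon-oxygen double bond becomes a single bond; the other members are steps that start from two molecules, taken from a public data set and computed anew, that share this pattern. Of a structure only the changing bonds, and which of them have an atom in common, decide on membership; 10 non-hydrogen atoms is the largest member's size.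

What are the two molecules? One is `C[CH:6]1N[C:2]1([CH3:3])C=O`, a three-membered ring of C6, C2 and one nitrogen. C6 bears a methyl group and a hydrogen. C2 bears a formyl group and the methyl carbon C3, and H3 is one of the three hydrogens on C3. The other is formaldehyde, `[CH2:9]=[O:4]`, with C9 doubly bonded to O4 and two hydrogens on C9.

Which bonds are made? C6-C9 forms, joining the ring carbon C6 to the carbon of formaldehyde. O4-H3 forms at the oxygen of that same molecule, and C9-O4 drops to a single bond.

Which bonds are lost? C6-C2 breaks, and the three-membered ring is open. C3-H3 breaks, and C2-C3 rises to a double bond.

Which atoms take part at the saddle point? The reacting atoms form a ring of six atoms there: C6, C9, O4, H3, C3 and C2.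

What is new in the product, `[CH2:3]=[C:2](C=O)N[CH:6](C)[CH2:9][OH:4]`? C6 now bears a hydroxymethyl arm, made of C9 and its hydroxyl oxygen O4. C2 now carries a terminal methylene, C3, and the nitrogen links C6 and C2 in an open chain.

In this class two molecules meet at the saddle point; its barriers here are measured from the separated molecules, at B3LYP-D3(BJ)/def2-SVP, on that level's own geometries and harmonic frequencies, each gas ideal at 1 atm, 298.15 K. From electronic to Gibbs free energy a barrier adds three changes: zero-point energy, thermal enthalpy, and entropy times minus the temperature. A correction of +11.6 kcal/mol leads from this step's barrier of 46.3 kcal/mol in electronic energy to 57.9 kcal/mol in free energy. Two molecules become one unit at the saddle point, so free motion turns into vibration: the entropy term alone comes to +13.0 kcal/mol. Among 48 steps of this class the correction runs from +8.5 kcal/mol to +12.5 kcal/mol in four cases of five, with +10.3 kcal/mol as its median; the step told here lies inside that range. For a further step of the class: its electronic barrier plus 10.3 kcal/mol, margin 2.2 kcal/mol: enough in at least four of five counted steps. On this step the rule predicts 56.6 kcal/mol, the calculation finds 57.9 kcal/mol, 1.3 kcal/mol away, inside the margin. On the same geometries the more reliable ωB97M-V/def2-TZVP gives this step an electronic barrier of 57.2 kcal/mol.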